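Student: How close can someone get to the barrier and the transition state geometry of this fragmentation from the drawn structures alone?

Let us take one forecast and follow it. Begin with what the forecaster could see, and what not. It had the drawn reaction, `[H]/N=[CH:9]\[CH:4](O)[CH2:6][NH2:1]>>O[CH:4]=[CH2:6].[H]/N=[CH:9]\[NH2:1]`, the list of the bonds that change, and the method that the calculation would use. It had no energy, no length and no bond order from the calculation.

Read the structures yourself before we go on. In the reactant `[H]/N=[CH:9]\[CH:4](O)[CH2:6][NH2:1]`, the carbon C4 bears the hydroxyl group and is joined on one side to the imine carbon C9 and on the other side to the methylene carbon C6. C6 in turn bears the amino nitrogen N1. On the product side there are two molecules, `[CH2:6]=[CH:4]O` and `[H]/N=[CH:9]\[NH2:1]`. N1 now sits on C9, so N1-C9 forms. C6-N1 breaks and C4-C9 breaks, and C4-C6 rises to a double bond. The reacting atoms N1, C6, C4 and C9 form a ring of four atoms at the transition state.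

Now the reasoning. The forecaster judged that a shift through four centres would be intrinsically costly, since the forming and breaking bonds could not overlap well in such a cyclic array. It expected some help from the lone pair on N1, which should be able to attack C9 as it comes near. The forecaster thought that the hydroxyl group on C4 would support the developing enol double bond, and that the stability of the amidine fragment would bring the cost down somewhat. The barrier was therefore expected to be high for a thermal reaction but softened by these two aids. The forecaster assumed that reactant and products would lie close in energy, so the saddle point should sit midway along the path. For the geometry, it pictured both bonds at nitrogen as long, and it guessed that C6-N1 would be stretched somewhat further than N1-C9 remained open. The forecaster reasoned that the attack of the lone pair on C9 would run a little in front of the release of C6.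

Then the optimised saddle point. Start with the new bond at nitrogen, where the calculation finds an N1-C9 distance of 1.53 Å at the transition state, beside an N1-C9 distance of 1.36 Å at the product end of the path. The blind forecast of 1.88 Å for N1-C9 at the transition state came out 0.35 Å too long. The bond that nitrogen gives up begins with a C6-N1 distance of 1.45 Å at the reactant end of the path, and the saddle point has a C6-N1 distance of 1.96 Å at the transition state. For this second length, the forecast of 1.98 Å for C6-N1 came out 0.02 Å too long, which counts as a hit. The third bond of the ring, the one between the two carbon atoms that part, shows a C4-C9 distance of 1.52 Å at the reactant end of the path and a C4-C9 distance of 1.80 Å at the transition state.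

Lengths tell only part of how far each bond has come, and for the rest we need a convention: by bond order is meant the Wiberg bond order in the IAO basis, by charge the IAO charge, at B3LYP-D3(BJ)/def2-SVP. Counted that way, N1-C9 has made 70% of its change in bond order at the transition state, while C6-N1 has made 54% of its change in bond order and C4-C9 has made 39% of its change in bond order. The bond that turns into the enol double bond appears as C4-C6 with a bond order of 1.20. As a summary figure, on average the three forming and breaking bonds stand at 54% of their change in bond order. Regarding where the saddle point lies on the path, the blind forecast that the transition state would be central holds: the saddle point is central.

That leaves the height of the climb, the question you started from. A word on conventions comes before the energy: the level is ωB97M-V/def2-TZVP//B3LYP-D3(BJ)/def2-SVP in the gas phase and the energies are given in electronic energy, unless something else is named; a barrier is counted from the minimum at the reactant end of the path. The two ends of the path are separated by a 0.2 kcal/mol reaction energy in electronic energy between the minima at the two ends of the path at ωB97M-V/def2-TZVP//B3LYP-D3(BJ)/def2-SVP in the gas phase. Between them the computed profile has a barrier in electronic energy above the minimum at the reactant end of the path at ωB97M-V/def2-TZVP//B3LYP-D3(BJ)/def2-SVP in the gas phase that comes to 73.5 kcal/mol. On the energy, the blind forecast of 47.0 kcal/mol for the barrier in electronic energy above the minimum at the reactant end of the path at ωB97M-V/def2-TZVP//B3LYP-D3(BJ)/def2-SVP in the gas phase came out 26.5 kcal/mol too low.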